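`C/[CH:2]=[CH:5]\CC#N.Clc1ccc([C:8](=[O:10])[O:6][OH:3])cc1>>C[C@H:2]1[C@@H:5](CC#N)[O:3]1.Clc1ccc([C:8]([OH:10])=[O:6])cc1`

`C/[CH:2]=[CH:5]\OC(F)(F)F.Clc1ccc([C:8](=[O:10])[O:6][OH:3])cc1>>C[C@H:2]1[C@@H:5](OC(F)(F)F)[O:3]1.Clc1ccc([C:8]([OH:10])=[O:6])cc1`

The two reactions shown share their class: either one, taken from left to right as drawn, is an epoxidation of an alkene by a peracid (the Prilezhaev reaction).

The single change between the two structures is the group on C5: the cyanomethyl member carries a cyanomethyl group there, the trifluoromethoxy member a trifluoromethoxy group. In the cyanomethyl member a methylene carbon joins C5 to the cyano group; in the trifluoromethoxy member an oxygen joins C5 to a carbon bearing three fluorines. The left-hand side of each reaction holds two molecules. One is an alkene with the double bond C2-C5, a methyl group on C2 and the varied group on C5. The other is para-chloroperbenzoic acid, in which C8 bears a doubly bonded O10 and a singly bonded O6, O6 is bound to O3, and O3 bears H3. The right-hand side also holds two molecules: an epoxide and para-chlorobenzoic acid. The epoxide is a three-membered ring of two carbons and one oxygen. Three bonds are new on the right-hand side: C2-O3, C5-O3 and H3-O10. Two are gone: O3-H3 and O3-O6. C2-C5 drops to a single bond, C8-O10 drops to a single bond, and O6-C8 rises to a double bond. The varied group stands directly on C5 on both sides, on a carbon of the double bond on the left and on a ring carbon of the epoxide on the right. The cyano carbon stands two bonds from C5, and the fluorines stand three bonds from it.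

Lower means more negative or less positive, and a lower member is named only where the two differ by more than 1.0 kcal/mol; the four reaction energies are electronic energies, computed at B3LYP-D3(BJ)/def2-SVP; reactants and products keep their gas-phase structures, and the solvent model is applied to these in a single-point calculation; for both members the reaction energy is taken between the separate, relaxed molecules of the two sides, right-hand side less left-hand side.

Taken in the gas phase, the reaction energy is -51.1 kcal/mol in the cyanomethyl member's case and -51.9 kcal/mol in the trifluoromethoxy member's; with a difference of 0.8 kcal/mol no lower member is named.

In a conductor-like polarizable continuum model of acetonitrile the cyanomethyl member shows a reaction energy of -53.5 kcal/mol, the trifluoromethoxy member one of -54.9 kcal/mol: a difference of 1.4 kcal/mol, and the trifluoromethoxy member lies lower.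

The trifluoromethoxy member's reaction energy less the cyanomethyl member's equals the energy of an exchange on paper, in which the trifluoromethoxy member's reaction runs forwards and the cyanomethyl member's backwards.

The step from the gas phase to the conductor-like model of acetonitrile changes the reaction energy of the cyanomethyl member by -2.4 kcal/mol and that of the trifluoromethoxy member by -3.0 kcal/mol: the difference goes from -0.8 kcal/mol to -1.4 kcal/mol, a change of 0.6 kcal/mol.

The count for this class covers 570 pairs built from 412 reactions: by size, reaction energies shift by 2.7 kcal/mol in the median and differences change by 0.3 kcal/mol; eight in ten differences change by no more than 0.8 kcal/mol; of 314 pairs with a lower member in the gas phase, that member is still the lower in the conductor-like model of acetonitrile in 288, the other one in none, and the call is too close in 26; the pairs counted for the class include this pair.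

For a pair of the class that was not counted, carry the difference in the gas phase over unchanged; eight times out of ten the difference in the conductor-like model of acetonitrile lies within 0.8 kcal/mol of that; in 288 of the 314 ranked pairs the lower member stays the same; one reaction energy alone shifts by 2.7 kcal/mol in the median, at least double the 0.3 kcal/mol of a difference; the accuracy of the continuum model is not what these counts test.

In this pair the difference changes by 0.6 kcal/mol, within the rule's 0.8 kcal/mol; the call is too close in the gas phase; in the conductor-like model of acetonitrile the lower reaction energy belongs to the trifluoromethoxy member.

How often such an estimate holds was counted on some computed cases of the class; for further cases it may hold less often.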